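`CC(=O)c1cccc(-[c:5]2[n:1][s:4][c:8](=O)[o:7]2)c1`

Both molecules carry a five-membered heterocycle attached to a benzene ring. The heterocycle runs C5, N1, S4, C8, O7 and back to C5. C5 bears the benzene ring, and C8 bears a carbonyl oxygen. The step is `CC(=O)c1cccc(-[c:5]2[n:1][s:4][c:8](=O)[o:7]2)c1>>CC(=O)c1cccc([C:5]#[N+:1][S-:4])c1.O=[C:8]=[O:7]`. C5-O7 breaks and S4-C8 breaks. C8 and O7 leave as carbon dioxide, and C5, N1 and S4 remain as a chain on the benzene ring.

One group differs between the two members: an acetyl group in one, a tert-butyl group in the other. It stands on the benzene ring, meta to the carbon that bears the heterocycle, and so at a distance from the reacting atoms: on no atom that loses a bond and on no neighbour of such an atom.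

The forecaster reasoned that a meta group could reach C5 by induction alone. It pictured C5 taking on a little cationic character as O7 left. A group feeding electron density toward C5 should make that distortion slightly cheaper, and a group draining density should make it slightly dearer. The forecaster judged tert-butyl to be a weak donor and acetyl a clear inductive acceptor. It expected the tert-butyl member to have the marginally lower barrier, yet it expected the two barriers to come out about the same.

Energies are given in electronic energy at ωB97M-V/def2-TZVP//B3LYP-D3(BJ)/def2-SVP in the gas phase, unless something else is named, and a barrier is counted from the reactant at its lowest located minimum. The blind forecast that the two barriers would come out about the same does not hold: the barrier in electronic energy above the reactant at its lowest located minimum at ωB97M-V/def2-TZVP//B3LYP-D3(BJ)/def2-SVP in the gas phase for the tert-butyl member, 40.8 kcal/mol, is lower than that for the acetyl member, 42.3 kcal/mol. On the size of the difference, the blind forecast of 0.4 kcal/mol for the gap between the two barriers in electronic energy above the reactant at its lowest located minimum at ωB97M-V/def2-TZVP//B3LYP-D3(BJ)/def2-SVP in the gas phase came out 1.1 kcal/mol too small. In the calculation, the barrier in electronic energy above the reactant at its lowest located minimum at ωB97M-V/def2-TZVP//B3LYP-D3(BJ)/def2-SVP in the gas phase of the tert-butyl member lies 1.5 kcal/mol below that of the acetyl member.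

The transition state of each member can now be read bond by bond. Charges are IAO charges and bond orders are Wiberg bond orders in the IAO basis, at B3LYP-D3(BJ)/def2-SVP. The benzene ring hangs on C5, and the bond to ask about next is C5-O7. Its partner, S4-C8, stands across the heterocycle from C5. At the transition state of the acetyl member, C5-O7 is further along than S4-C8, and at the transition state of the tert-butyl member, S4-C8 is less advanced than C5-O7. The shares of bond-order change and the charges on the ring atoms are the next question. The two members are about the same in the share of its change in bond order that C5-O7 has made, the share of its change in bond order that S4-C8 has made, the charge on C5, the charge on S4, the charge on C8 and the charge on O7, all at the transition state. Then comes the place of the saddle point on the path. The transition state is late in both members.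

The step ends in two separate molecules, the chain on the benzene ring and carbon dioxide. The reaction energy in electronic energy between the separate, relaxed molecules of the two sides at ωB97M-V/def2-TZVP//B3LYP-D3(BJ)/def2-SVP in the gas phase for the acetyl member, 22.5 kcal/mol, and that for the tert-butyl member, 21.6 kcal/mol, are about the same. The level that supplied the geometries has its own pair of barriers. The barrier in electronic energy above the reactant at its lowest located minimum at B3LYP-D3(BJ)/def2-SVP in the gas phase for the acetyl member, 34.7 kcal/mol, is higher than that for the tert-butyl member, 33.3 kcal/mol.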